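Look at the drawing, `c1cc[c:1]([CH2:5]O[C@H]2[C@H](OC=C[C@H]2O)c2ccccc2)cc1.c1ccc2c(c1)C(=O)[N:4]([O:2])C2=O>>c1c([C@@H]2[C@@H]([C@@H](C=CO2)O)O[CH:5][c:1]2ccccc2)cccc1.c12C([N:4]([OH:2])C(c2cccc1)=O)=O`. C5 is a methylene carbon. It carries H5, it is bonded to an ether oxygen, and it is bonded to C1 of a phenyl ring. That ether oxygen sits on a ring carbon of the substrate. The substrate's ring has six atoms, one of them oxygen, and it bears a carbon-carbon double bond, a hydroxyl group and a second phenyl group. On the other partner, the phthalimide oxyl, O2 sits on N4, and N4 is flanked by two carbonyl groups. As drawn, O2 carries the unpaired electron. On the product side, the former H5 sits on O2, and the unpaired electron is drawn on C5, right beside the phenyl ring.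

The reaction is a hydrogen atom transfer to the phthalimide N-oxyl radical.

The H5-O2 bond forms and the C5-H5 bond breaks. C5-C1 and N4-O2 are drawn as single bonds on both sides, so the drawing says nothing about any change in them. That leaves several open questions. How long are the two bonds to H5 in the transition structure? What happens to the lengths of C5-C1 and N4-O2 between the reactants and the products? How high does the barrier lie, and what is the energy of the step overall?

Take the hydrogen first. The bond that must break has C5-H5 of length 1.10 Å in the path's first minimum. The transferring hydrogen shows H5-O2 at 1.29 Å and C5-H5 at 1.28 Å in the transition state. The new bond has H5-O2 of length 0.98 Å at the path's product end.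

Now the neighbouring bonds. On the phenyl side of the radical carbon, the calculation returns C5-C1 at 1.51 Å at the start of the path, a C5-C1 distance of 1.48 Å in the transition structure and a C5-C1 distance of 1.41 Å at the end of the path. On the phthalimide oxyl, the optimised structures have N4-O2 of length 1.25 Å at the reactant end, an N4-O2 distance of 1.32 Å at the saddle point and an N4-O2 distance of 1.36 Å at the path's end.

That brings us to the energies, and here a word on what they mean: gas-phase electronic energy is meant, counted from the two partners' complex. Both geometries and energies come from the neural network potential OrbMol v2. The potential aims to copy ωB97M-V/def2-TZVPD. A small network taught on like steps at the potential's target DFT level adjusted the electronic energies and left the geometries unchanged.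

How high is the climb? This transfer of H5 has a barrier that comes to 17.7 kcal/mol. Just one starting arrangement and conformer of the partners was followed.

And what is the energy balance of the step? The computation returns a reaction energy of 0.6 kcal/mol, between the path's two minima, the products lying together as one complex. The electronic energies hold no zero-point energy, while a hydrogen moves in this step. Not drawn is a hydrogen bond at all three points, from a hydroxyl hydrogen that stays on its atom to a carbonyl oxygen (two bonds from N4).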